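Reading the drawing for later, groups at the reacting atoms included: `COC(=O)[N-:7]/[N+:4](C)=[N:1]/C.c1coc([C:8]#[CH:6])n1>>COC(=O)[N:7]1[N:4](C)[N:1](C)[C:8](c2ncco2)=[CH:6]1`. As drawn, from left to right, this step is a 1,3-dipolar cycloaddition of an azimine to an alkyne. On the left stand two molecules. The azimine is an open chain of three nitrogens, N7, N4 and N1. N7, at one end, carries the negative formal charge and a methoxycarbonyl group. N4, in the middle, carries the positive formal charge and a methyl group. N1, at the other end, carries a methyl group and is drawn double to N4. The second molecule is a terminal alkyne with C8 and C6 joined by the triple bond. C8 carries an oxazole ring, attached through the ring carbon that lies between the ring oxygen and the ring nitrogen, and C6 carries a hydrogen. On the right stands one neutral molecule, with a five-membered ring of three nitrogens and two carbons. Two bonds form. N1-C8 is new and joins the methyl-bearing end of the azimine to the oxazole-bearing alkyne carbon. N7-C6 is new and joins the ester-bearing end of the azimine to the hydrogen-bearing alkyne carbon. No link between two atoms is gone on the right. N1-N4 drops to a single bond. C8-C6 drops to a double bond, now inside the ring. The formal charges on N7 and N4 are gone from the drawing. In this class two molecules become one; a reaction energy here is the product side's energy less the reactant side's, taken between the separate, relaxed molecules of the two sides; energies, geometries and harmonic frequencies alike come from B3LYP-D3(BJ)/def2-SVP, gas phase. A correction of +3.9 kcal/mol leads from this step's reaction energy of -70.9 kcal/mol in electronic energy to -67.0 kcal/mol with zero-point energy. Zero-point energy is what vibrations hold even at absolute zero; where two molecules join, part of their translation and rotation turns into new vibrations, which add to the product side's zero-point energy. Class aside, over 22,029 computed steps in which two molecules become one, none larger than 28 non-hydrogen atoms, the correction has a median of +4.5 kcal/mol, and four in five lie between +3.4 kcal/mol and +5.6 kcal/mol; so a step of no known class is estimated by its electronic reaction energy plus 4.5 kcal/mol, with 1.1 kcal/mol as the margin. That count is mostly of cycloadditions, though, and a whole class of any kind can lie outside its margin. In this class by itself 413 steps are counted: a median correction of +4.1 kcal/mol, with four in five from +3.6 kcal/mol to +4.5 kcal/mol; this step's own correction lies inside that range. The class's rule gives a further step's reaction energy with zero-point energy as its electronic reaction energy plus 4.1 kcal/mol, give or take 0.5 kcal/mol, that range's farthest reach from its median; the margins told here describe the correction's spread, not the reaction energy's accuracy. Here the rule by the count of molecules yields -66.4 kcal/mol and the calculation -67.0 kcal/mol: a gap of 0.6 kcal/mol, inside that rule's margin of 1.1 kcal/mol. With the class known, -70.9 kcal/mol plus 4.1 kcal/mol comes to -66.8 kcal/mol, which leaves 0.2 kcal/mol to the computed -67.0 kcal/mol, inside the class's margin of 0.5 kcal/mol; here the class's rule comes nearer. B3LYP-D3(BJ)/def2-SVP puts this step's electronic reaction energy too low: on the same geometries ωB97M-V/def2-TZVP gives -68.7 kcal/mol.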